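Which groups sit on the reacting atoms of `CC(C)C[C:9](=[S:4])[O:5][c:8]1ccccc1>>CC(C)C[C:9]([S:4][c:8]1ccccc1)=[O:5]`? C9 carries an isobutyl group, joined through its methylene carbon, which leads on to a carbon with two methyl groups. C9 also holds S4 by a double bond and O5 by a single bond. S4 is bonded to C9 alone. O5 has a second single bond, to C8, and C8 is the ring carbon of a phenyl group, the point where that six-membered ring is attached to the oxygen.

The step drawn here, read from left to right, is a 1,3 shift of an aryl group from oxygen to sulfur in O-aryl thiono compounds.

Do the two sides differ in charge or in atoms? Both are neutral molecules, and each is an isomer of the other.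

Which bonds change, and what is new in `CC(C)C[C:9](=[O:5])[S:4][c:8]1ccccc1`? C8-O5 breaks. C8-S4 forms, and S4 now bears the phenyl group beside C9. O5-C9 rises to a double bond, and O5 now bears C9 alone. C9-S4 drops to a single bond.

The geometries come from B3LYP-D3(BJ)/def2-SVP; the barriers, electronic energies in the gas phase, count from the reactant at its lowest located minimum. The barrier of this step: 41.6 kcal/mol at B3LYP-D3(BJ)/def2-SVP; 43.6 kcal/mol at ωB97M-V/def2-TZVP; the move, +2.0 kcal/mol. The moves of 253 steps computed alike in its class have the median +1.6 kcal/mol; the middle eight tenths reach from +1.0 kcal/mol to +2.2 kcal/mol: this step lies inside that span. The ωB97M-V/def2-TZVP barrier of a next step computed alike is estimated from its B3LYP-D3(BJ)/def2-SVP barrier by adding the class's median, and 0.6 kcal/mol is the allowance: the sum lay that near in eight of ten or more of the steps counted. By themselves this step's two barriers differ by 2.0 kcal/mol; the sum with the median is 43.2 kcal/mol, 0.4 kcal/mol the distance left: within the allowance. This step is itself among the 253 steps counted.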